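Start with what sits on and next to the reacting atoms in this reaction: `C[C:4]1=[CH:7][CH2:1][C:5](Cc2ccccc2)=[CH:6][CH2:10]1>>C[c:4]1[cH:7][cH:1][c:5](Cc2ccccc2)[cH:6][cH:10]1.[H][H]`. The step drawn here, read from left to right, is a loss of dihydrogen from a cyclohexa-1,4-diene to an arene.

Which atoms react, then? You have a six-membered ring with two methylene carbons, C1 and C10, standing opposite each other. Each gives up one hydrogen: H1 leaves C1 and H10 leaves C10, and the second hydrogen on each carbon stays where it is. What flanks these two carbons? C1 has C7 on one side, a ring carbon bearing one hydrogen, and C5 on the other, which carries the benzyl group. C10 has C6 on one side, again a ring carbon bearing one hydrogen, and C4 on the other, which carries the methyl group. You can see that C4 and C5 also lie opposite each other in the ring. The phenyl ring of the benzyl group hangs from C5 through its own methylene carbon, and none of its bonds changes.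

Now the bonds. How many break? Two: H1-C1 and C10-H10. How many form? One: H1-H10, which makes the dihydrogen molecule. And the carbon skeleton? No ring bond is made or cut. C1-C7, C1-C5, C4-C10 and C10-C6, all single in the diene, gain double-bond character, while C7-C4 and C6-C5, the two double bonds of the diene, drop to ring bonds of the arene. What is new on the right is a benzene ring, in which C1 and C10 now bear one hydrogen each.

Gas phase, electronic energies, barriers from the reactant at its lowest located minimum; the geometries come from B3LYP-D3(BJ)/def2-SVP. +3.8 kcal/mol: by so much this step's barrier moves from B3LYP-D3(BJ)/def2-SVP, 47.2 kcal/mol, to ωB97M-V/def2-TZVP, 51.0 kcal/mol. The 73 steps of its class computed alike show +3.6 kcal/mol in the median for that change, eight of ten between +3.2 kcal/mol and +4.0 kcal/mol: this step lies inside that span. What to allow for on a next step of this class computed alike: 0.4 kcal/mol around the barrier at B3LYP-D3(BJ)/def2-SVP with the class's median added, as in eight of ten or more of these steps. This step's own sum, 50.8 kcal/mol, misses its barrier at ωB97M-V/def2-TZVP by 0.2 kcal/mol: within the allowance.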